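In `C[CH:3]=[N+:9]=[N-:8]`, C3 carries a methyl group and one hydrogen and is doubly bonded to N9. N9 bears the positive formal charge, and the terminal N8 bears the negative one. In `C[C:5](C(=O)C(F)(F)F)=[CH2:2]`, C5 carries a methyl group and a carbonyl group whose carbon bears a trifluoromethyl group, and C2 is the methylene end of the double bond to C5.

What do these two molecules become? The product side holds one molecule, `C[C@H:3]1[N:9]=[N:8][CH2:2][C@:5]1(C)C(=O)C(F)(F)F`. The step drawn here, read from left to right, is a 1,3-dipolar cycloaddition of a diazo compound to an alkene.

Which bonds are new on the product side? C3-C5 forms, and N8-C2 forms. These two bonds join the two molecules at both ends.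

What is gone from the left side? The double bond C3-N9 drops to a single bond, and the double bond C5-C2 drops to a single bond. The formal charges on N9 and N8 are gone as well.

What does the product ring look like? It has five atoms, in the order C3, N9, N8, C2, C5, with a double bond between N9 and N8. C2 is a ring methylene, and C3 and C5 are stereocentres, each drawn with a defined configuration.

One set of geometries, optimised at B3LYP-D3(BJ)/def2-SVP, serves both levels; each reaction energy is taken between the separate, relaxed molecules of the two sides; the energies are electronic, in the gas phase.

This step's reaction energy is -31.0 kcal/mol at B3LYP-D3(BJ)/def2-SVP and -25.7 kcal/mol at B3LYP-D3(BJ)/def2-TZVP: the reaction energy shifts by +5.3 kcal/mol.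

In this class, with 719 steps counted, the median shift is +4.7 kcal/mol and eight of ten fall between +3.8 kcal/mol and +6.3 kcal/mol; this step is among those counted and lies inside that span.

For a further step of this class, the reaction energy at B3LYP-D3(BJ)/def2-TZVP is estimated as the one at B3LYP-D3(BJ)/def2-SVP plus 4.7 kcal/mol, with a margin of 1.6 kcal/mol, as far as that span reaches from the median; what the margin covers is the shift's spread among the counted steps, not the error of either level.

This step by the rule: -31.0 kcal/mol plus 4.7 kcal/mol comes to -26.3 kcal/mol, against -25.7 kcal/mol at B3LYP-D3(BJ)/def2-TZVP; 0.6 kcal/mol apart, inside the margin. On the same geometries the more reliable ωB97M-V/def2-TZVP gives this step a reaction energy of -36.8 kcal/mol.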